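The forecast started from the structures of the step, the bonds that change, the level and the medium, and from no number of the calculation. The step as drawn is `CCC/[C:3](=[CH:7]\COC[CH:1]=[CH2:9])[CH:2]=[CH2:5]>>CCC[C:3]1=[CH:2][CH2:5][CH2:9][C@@H:1]2COC[C@H:7]21`.

The step drawn here, read from left to right, is an intramolecular Diels-Alder reaction.

Read the drawing the way you would read a substrate for a ring closure. Four carbons in a row, C5, C2, C3 and C7, carry two double bonds, one between C5 and C2 and one between C3 and C7, and a propyl group stands on C3. From C7 a tether of three atoms runs out, a methylene, an oxygen and a second methylene, and at its far end stands C1, double-bonded to the terminal carbon C9. Two bonds form, C7-C1 and C5-C9. C3-C2 rises to a double bond, while C7-C3, C2-C5 and C1-C9 each drop to a single bond. The product as drawn holds a six-membered carbon ring fused to a five-membered ring that contains the oxygen, and the path in question is the one with a trans ring fusion.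

The forecaster reasoned that neither the diene nor the alkene carried an activating group. It argued that a tether of three atoms would have to stretch and twist to bring the reacting ends together, above all on the way to a trans fusion. From these two points the forecaster inferred a figure for the barrier. The forecaster reasoned that the tether would pin C7 and C1 close together, and that C7-C1 would therefore be the shorter of the two new bonds at the transition state. It expected C5-C9, between the free ends, to trail and to be the longer one. The forecaster judged that the energy gained on forming the rings would be set against the twisted trans form, and that the transition state would therefore sit midway between reactant and product.

Now the calculation.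

The setting, unless another is named: electronic energy, ωB97M-V/def2-TZVP//B3LYP-D3(BJ)/def2-SVP, the gas phase, with a barrier measured from the minimum at the reactant end of the path.

The climb to the transition state comes out as a barrier of 22.7 kcal/mol above the minimum at the reactant end of the path, in electronic energy at ωB97M-V/def2-TZVP//B3LYP-D3(BJ)/def2-SVP in the gas phase.

The blind forecast of 30.0 kcal/mol for the barrier in electronic energy above the minimum at the reactant end of the path at ωB97M-V/def2-TZVP//B3LYP-D3(BJ)/def2-SVP in the gas phase turned out 7.3 kcal/mol too high.

Over the whole step the calculation has a reaction energy of -42.2 kcal/mol between the minima at the two ends of the path, in electronic energy at ωB97M-V/def2-TZVP//B3LYP-D3(BJ)/def2-SVP in the gas phase.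

Next come the two new bonds, starting with the one that closes next to the tether. The optimised saddle point has C7-C1 measuring 2.19 Å at the transition state.

The forecast of 2.15 Å for C7-C1 turned out 0.04 Å too short, which counts as a hit.

The bond between the two end carbons stands in the same structure as C5-C9 measuring 2.33 Å.

The forecast of 2.35 Å for C5-C9 turned out 0.02 Å too long, which counts as a hit.

C7-C1 at the transition state, 2.19 Å, is shorter than C5-C9, 2.33 Å. For scale, the finished ring has C7-C1 measuring 1.53 Å at the product end of the path and C5-C9 measuring 1.54 Å.

Lengths alone leave open how much bonding has changed, so the electrons come next. The bond orders are of Wiberg's kind, in the IAO basis and the charges are IAO charges, at B3LYP-D3(BJ)/def2-SVP.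

Start with the charges on the carbons that join. The tethered diene end has -0.17 e on C7 at the reactant end of the path and -0.13 e on C7 at the transition state. Its partner in the new bond has -0.13 e on C1 at the reactant end of the path and -0.14 e on C1 at the transition state. At the free end of the diene the calculation shows -0.29 e on C5 at the reactant end of the path and -0.26 e on C5 at the transition state. The terminal alkene carbon carries -0.30 e on C9 at the reactant end of the path and -0.29 e on C9 at the transition state.

How far along are the bonds? The saddle point shows C7-C1 with a bond order of 0.34 and C5-C9 with a bond order of 0.34. In the old framework of the diene stand C3-C2 with a bond order of 1.33, C7-C3 with a bond order of 1.45 and C2-C5 with a bond order of 1.55. The alkene unit has C1-C9 with a bond order of 1.54.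

C7-C1 has made 34% of its change in bond order, and C5-C9 has made 34% of its change in bond order. C7-C1 and C5-C9 are about equally far along at the transition state, with a synchronicity of 1.00 at the transition state. The path runs in one stage, and along the path C5-C9 and C7-C1 change together. The two forming bonds have made 34% of their change in bond order on average at the transition state.

The blind forecast that the transition state would be central does not hold: the transition state is early.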